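Question: for the cycloaddition `F/[CH:5]=[CH:7]/[CH:1]=[CH2:3].COC(=O)[CH:6]=[CH2:8]>>COC(=O)[C@@H:6]1[CH2:3][CH:1]=[CH:7][C@H:5](F)[CH2:8]1`, how far does the computed barrier differ between the levels of theory applied to one set of optimised structures?

Answer. Read the structures as drawn. The diene `[CH2:3]=[CH:1]/[CH:7]=[CH:5]/F` carries a fluorine atom on C5, one end of its four-carbon chain; the other end, C3, is an unsubstituted methylene carbon. The inner carbons C7 and C1 bear only hydrogen. In the alkene `[CH2:8]=[CH:6]C(=O)OC` the methyl ester group sits on C6, and C8 is a plain methylene end. The product `COC(=O)[C@@H:6]1[CH2:3][CH:1]=[CH:7][C@H:5](F)[CH2:8]1` is a six-membered carbocycle. To reach it, C3-C6 forms and C5-C8 forms. C3-C1 drops to a single bond, C7-C5 drops to a single bond, and C6-C8 drops to a single bond, while C1-C7 rises to a double bond. The fluorine-bearing carbon is thus joined to the methylene end of the alkene, and the ester-bearing carbon to the methylene end of the diene.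

At the saddle point the reacting atoms form a ring of six, the diene is s-cis, and the approach is endo. The saddle point and the minima on both sides were optimised at B3LYP-D3(BJ)/def2-SVP in the gas phase; every other level is a single point on those structures.

What is open? What does the dispersion term contribute to the barrier? What does a change of level do to it? How high is the barrier at each level?

A convention comes before any energy: energies are given in electronic energy at B3LYP-D3(BJ)/def2-SVP in the gas phase, unless something else is named, and a barrier is counted from the separated molecules.

On the dispersion term, at B3LYP-D3(BJ)/def2-SVP, in electronic energy, the D3(BJ) dispersion term lowers the barrier, counted from the separated molecules, by 9.4 kcal/mol. On the change of level, going from B3LYP-D3(BJ)/def2-SVP to ωB97X-D/6-311+G(d,p)//B3LYP-D3(BJ)/def2-SVP, in electronic energy in the gas phase, raises the barrier, counted from the separated molecules, by 6.7 kcal/mol.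

Now the barriers themselves: the barrier in electronic energy above the separated molecules in the gas phase, always with the saddle point and the minima on both sides as optimised at B3LYP-D3(BJ)/def2-SVP, comes to 10.4 kcal/mol at B3LYP-D3(BJ)/def2-SVP, 19.8 kcal/mol at B3LYP/def2-SVP and 17.1 kcal/mol at ωB97X-D/6-311+G(d,p).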